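We write the step on the board: `C(C)(CC1CCN(C(c2[nH]c3ccccc3c2)=O)CC1)([OH:2])C.Cn1cc[n+:7](c1)[C:9](C)=O.C(C)(=O)[O-:8]>>O=[C:9](C)[O:2]C(C)(CC1CCN(CC1)C(c1cc2ccccc2[nH]1)=O)C.[OH:8]C(=O)C.c1n(cc[n:7]1)C`. The forecaster was given the structures, the bonds that change, the method and what was asked, and no number. On first sight of these structures the forecaster pictured the acetate as a general base within a tight ion pair. It reasoned that an excellent leaving group and a very electrophilic carbon should both favour a low barrier. Against them, the two methyl groups and the side chain on the carbinol carbon should hamper the approach to C9. The ion pair would also have to reorganise to let O2 reach C9. The forecaster judged the barrier by weighing these opposing factors.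

Then there is the proton. The forecaster reasoned that an alcohol oxygen is a poor nucleophile until it has largely given up its proton. Proton transfer should therefore be well advanced at the saddle point, with H2 closer to O8 than to O2. The leaving group, it argued, should depart readily once electron density builds at C9. The forecaster assumed a concerted step and expected C9-N7 to be clearly lengthened but not fully broken.

Now we leave the forecast and read the board ourselves. On the left, O2 carries H2 and belongs to the tertiary alcohol of the substrate. C9 is the acetyl carbon of the acetyl methylimidazolium, bonded to the ring nitrogen N7, and that ion bears a formal positive charge. O8 belongs to the acetate, which bears a formal negative charge. The piperidine amide and the indole of the substrate carry no labels. On the right, O2-C9 is a new bond in the ester, H2-O8 is a new bond in acetic acid, and N7 is a neutral ring nitrogen.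

As drawn, the step is an acyl transfer from an acyl imidazolium ion to an alcohol, with a carboxylate taking the proton.

OrbMol v2 (a neural network potential) produced both energies and geometries. The potential mimics ωB97M-V with def2-TZVPD. Electronic energies were corrected by a small network taught on similar steps at the potential's target DFT level.

Counting starts at the path's first minimum, with gas-phase electronic energy; in that minimum the molecules form one complex.

We ask how high the step stands. The calculation shows a 9.6 kcal/mol barrier. The blind guess of 11.0 kcal/mol for the barrier lies 1.4 kcal/mol over the calculated value. The start is one located arrangement of the partners, in one conformer, which need not be the lowest.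

Let us fix one term on the board. The bond orders are Wiberg values, taken from GFN2-xTB.

The proton comes next. In the reactants we find O2-H2 of length 1.00 Å at the path's start. The optimised saddle point has an O2-H2 separation of 1.27 Å in the transition structure and an H2-O8 distance of 1.15 Å in the transition state. The forecast of 1.12 Å for H2-O8 is 0.03 Å shorter than the calculated value. The same structure carries an O2-H2 bond order of 0.33 and an H2-O8 bond order of 0.50. In the product we read an H2-O8 distance of 0.98 Å at the end of the path.

We turn to the acetyl carbon and the alcohol oxygen. Here the computed saddle point shows O2-C9 measuring 1.91 Å at the transition state and an O2-C9 bond order of 0.37. On the product side we read an O2-C9 distance of 1.36 Å at the end of the path.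

Remaining on the board is the bond from the acetyl carbon to the ring nitrogen. The reactants have C9-N7 measuring 1.45 Å at the reactant end of the path. The saddle point carries a C9-N7 bond order of 0.82 in the transition state and a C9-N7 distance of 1.52 Å in the transition structure. The guess of 1.72 Å for C9-N7 is 0.20 Å longer than the calculated value. Zero-point energy is not part of the electronic energies, while a hydrogen moves in this step. At the end of this path the imidazole has left the carbon; a shallow tetrahedral adduct on the way is not ruled out at the reference level.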